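What happens when this molecule meets a hydrogen molecule, and how high is the climb?

Let us begin with what is drawn: `[H]/[N:1]=[C:4](\N)[CH2:8][C:3](=C)C.[H][H]>>C=[C:3](C)[C:4](N)([NH2:1])[CH3:8]`. On the left, C4 carries an amino group and the doubly bonded nitrogen N1, and it is joined to the methylene carbon C8. C8 is joined in turn to C3, which bears a methyl group and a double bond to a methylene end. On the right, C4 holds C3, C8 and two nitrogens, C8 has become a methyl group carrying Ha, and N1 carries Hb. Reading the two sides against each other, C8-Ha forms, N1-Hb forms and C4-C3 forms. Hb-Ha breaks and C8-C3 breaks, and C4-N1 drops to a single bond.

Before any number, here is what a forecaster expected from the structures alone. The forecaster reasoned that splitting the hydrogen molecule across the carbon-nitrogen double bond should be costly, and that a skeletal shift on top should make the barrier higher still. The forecaster reasoned that the alkene at C3 would be the electron-rich partner, and that C4 could bear partial positive character. It expected C4-C3 to form earlier than N1-Hb. Only then should C8-C3 loosen, and C8 should pull Ha from the hydrogen molecule while N1 should take Hb. The forecaster concluded that the transition state would be late because the heavy-atom reorganization should come before the hydrogen transfer is complete. It expected a path in two stages, a skeletal stage and then a hydrogen-transfer stage.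

Now the calculation. What follows is electronic energy at B3LYP-D3(BJ)/def2-SVP in the gas phase wherever nothing else is named, with each barrier counted from the complex of the two partners. Bond orders are Wiberg bond orders in the IAO basis and charges are IAO charges.

Watch C4-C3 and C8-C3: at 26% of the stretch of the path in which the bonds change the electronic energy at B3LYP-D3(BJ)/def2-SVP in the gas phase is 62.7 kcal/mol above the complex of the two partners, with C8-Ha at 2.42 Å (bond order 0.02), N1-Hb at 1.89 Å (0.07), C4-C3 at 1.94 Å (0.23), Hb-Ha at 0.77 Å (0.92), C8-C3 at 1.82 Å (0.78).

Where does the transition state lie? The transition state lies at 63% of the stretch of the path in which the bonds change. The blind forecast that the transition state would be late does not hold: judged by how far the bond changes have come at the transition state, 45% on average (under 40% early, over 60% late), the transition state is central; the per cent of the stretch says where it lies on the way, which is another measure.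

How high does it stand? The calculation gives a 98.9 kcal/mol barrier in electronic energy above the complex of the two partners at ωB97M-V/def2-TZVP//B3LYP-D3(BJ)/def2-SVP in the gas phase. Beside it stands a 94.5 kcal/mol barrier in electronic energy above the complex of the two partners at B3LYP-D3(BJ)/def2-SVP in the gas phase. The blind forecast of 85.0 kcal/mol for the barrier in electronic energy above the complex of the two partners at B3LYP-D3(BJ)/def2-SVP in the gas phase lies 9.5 kcal/mol under the calculated value.

Do the bonds change together or one after the other? Along the path C8-C3 changes before C8-Ha, and along the path C8-Ha lags behind C4-C3. On the shape of the path, the blind forecast that the path would run in two stages does not hold: the path has a single stage. The forecast that C4-C3 would change before N1-Hb along the path meets numbers that point both ways: the bond orders lean for it early in the stretch, with C4-C3 ahead, but put N1-Hb slightly ahead near its end, and neither bond leads by enough on every measure for a firm call.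

Now look at C8-Ha and Hb-Ha: at 98% of the stretch of the path in which the bonds change the electronic energy at B3LYP-D3(BJ)/def2-SVP in the gas phase is 27.9 kcal/mol above the complex of the two partners, with C8-Ha at 1.30 Å (bond order 0.90), N1-Hb at 1.03 Å (0.89), C4-C3 at 1.67 Å (0.84), Hb-Ha at 1.66 Å (0.02), C8-C3 at 2.14 Å (0.06). The point at 98% of that stretch is not the path's end: its energy stands 43.8 kcal/mol above the minimum at the product end of the path. The step has a reaction energy of -15.9 kcal/mol in electronic energy between the minima at the two ends of the path at B3LYP-D3(BJ)/def2-SVP in the gas phase.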